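Start with the groups at the reacting atoms in this reaction: `Br[C:8]#[N+:4][O-:5].[CH2:1]=[O:7]>>Br[C:8]1=[N:4][O:5][CH2:1][O:7]1`. The step drawn here, read from left to right, is a 1,3-dipolar cycloaddition of a nitrile oxide to a carbonyl group. What does C8 carry on the left? A bromine atom, and beside it a triple bond to N4. N4 bears the formal positive charge, and O5, bonded to N4, bears the formal negative charge. So the three-atom unit runs C8, N4, O5, and bromine is the one substituent on it.

Now the partner. What you have there is formaldehyde. Its carbon, C1, carries two hydrogens, and its oxygen, O7, carries no further group. A double bond joins C1 and O7. Bromine is therefore the one atom other than hydrogen that stands on the reacting atoms as a substituent, and it sits on C8.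

Which bonds change? Read the labels across the arrow. O7 attaches to C8, so C8-O7 forms. O5 attaches to C1, so O5-C1 forms. That makes two new bonds, and each of them links the two molecules. C8-N4 drops from a triple to a double bond. O7-C1 drops to a single bond. The formal charges on N4 and O5 are gone from the drawing on the right.

And what is new in the product? A five-membered ring of C8, N4, O5, C1 and O7. C8 still bears its bromine and now bears O7 as well, while C1 bears its two hydrogens and now two oxygens, O5 and O7.

Electronic energies in the gas phase, barriers from the separated molecules; both levels on geometries from B3LYP-D3(BJ)/def2-SVP. 8.0 kcal/mol at B3LYP-D3(BJ)/def2-SVP, 8.8 kcal/mol at B3LYP-D3(BJ)/def2-TZVP: this step's barrier moves by +0.8 kcal/mol between the two. For that change the class's median is +2.7 kcal/mol over 47 steps computed alike; eight of ten lie between +1.5 kcal/mol and +3.6 kcal/mol; this step lies under the lower end of that span. In eight of ten or more of these steps the class's median, added to the barrier at B3LYP-D3(BJ)/def2-SVP, gave the barrier at B3LYP-D3(BJ)/def2-TZVP to within 1.2 kcal/mol: on a next step of the class computed alike allow for that much. On this step itself 8.0 kcal/mol with the median added gives 10.7 kcal/mol, 1.9 kcal/mol from the 8.8 kcal/mol at B3LYP-D3(BJ)/def2-TZVP: outside that allowance; with nothing added the two barriers lie 0.8 kcal/mol apart; this step is itself among the 47 steps counted.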